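What changes in this step, and how far and which way is its barrier corrected?

Look at the drawing, `Fc1ccc(-c2c[c:2]([O:4][CH2:7][CH:6]=[CH2:1])[cH:11][cH:5][cH:8]2)cc1>>Fc1ccc(C2=C[C:2](=[O:4])[C@H:11]([CH2:1][CH:6]=[CH2:7])[CH:5]=[CH:8]2)cc1`: an allyl group sits on O4, and O4 sits on C2 of a benzene ring.

As drawn, from left to right, this step is a Claisen-type [3,3]-sigmatropic rearrangement of an allyl vinyl or allyl aryl ether, sulfide or amine.

Start on the left. The chain runs from O4 to the methylene carbon C7, on to C6, and ends at the methylene carbon C1, with the double bond between C6 and C1. One ring neighbour of C2 is C11, which bears a hydrogen; C5 and C8 come next round the ring, each with a hydrogen as well. The other ring neighbour of C2 is an unlabelled carbon bearing a hydrogen. A fluorophenyl group, its fluorine in the para position, stands on the unlabelled ring carbon para to C11.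

Now the bonds. C11-C1 forms and O4-C7 breaks. At the saddle point the six atoms C1, C6, C7, O4, C2 and C11 form a ring, and its shape is a chair. C2-O4 rises to a double bond, C7-C6 rises to a double bond, and C6-C1 drops to a single bond. C11-C2 and C11-C5 each drop to a single bond, and C5-C8 rises to a double bond.

The product is a cyclohexadienone: C2 is its carbonyl carbon, and C11 is a saturated ring carbon holding its hydrogen and the allyl group by way of C1, with C7 as the new terminal methylene.

B3LYP-D3(BJ)/def2-SVP, gas phase, for energies, geometries and harmonic frequencies alike; in this class one molecule passes through the saddle point, and both barriers count from the reactant at its lowest located minimum.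

Zero-point energy is what a molecule's vibrations keep at absolute zero; a barrier takes in its change from starting point to saddle point.

This step has an electronic barrier of 34.5 kcal/mol; with zero-point energy it stands at 33.1 kcal/mol: a correction of -1.4 kcal/mol.

2,211 of this class's steps give a median correction of -1.4 kcal/mol; their middle four fifths span -1.8 kcal/mol to -0.9 kcal/mol; the step told here lies inside that range.

A margin of 0.5 kcal/mol around the electronic barrier less 1.4 kcal/mol took in at least four in five of these steps: keep it for a further step.

On this step the rule predicts 33.1 kcal/mol, the calculation finds 33.1 kcal/mol, 0.0 kcal/mol away, inside the margin.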